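Which bonds have to be made and broken on the way across `C[C:8](=[C:5]=O)/[N:9]=[CH:1]/N>>C[C:8]1=[N:9][CH:1](N)[C:5]1=O`? The class of this step gathers steps that start from one molecule, drawn from a public data set and recomputed alike, in each of which, as here, a carbon-carbon bond forms, a carbon-nitrogen single bond becomes a double bond, a carbon-carbon double bond becomes a single bond and a carbon-nitrogen double bond becomes a single bond. The class takes in which changing bonds share an atom and leaves out all else in a structure; in size the members go up to 10 non-hydrogen atoms. Now read the reactant with me. It is one open chain that holds a ketene: C5 carries the oxygen, and C8, at the other end of the carbon-carbon double bond, carries a methyl group and N9. N9 is doubly bonded to C1, and C1 bears one hydrogen and an amino group, which gives the chain an amidine end. Which two atoms have to meet? They are C5, the central ketene carbon, and C1, the imine carbon, with C8 and N9 lying between them in the chain. You join them by forming C1-C5. In the same step C8-C5 drops to a single bond, C8-N9 rises to a double bond and C1-N9 drops to a single bond. At the saddle point the reacting atoms form a ring of four atoms. What is new in the product? A four-membered ring of C1, C5, C8 and N9, in which C5 is a ketone carbon, C8 an imine carbon bearing the methyl group, and C1 a saturated carbon bearing the hydrogen and the amino group. Geometries from B3LYP-D3(BJ)/def2-SVP; on them electronic energies in the gas phase, barriers from the minimum at the reactant end of the path. This step's barrier is 28.0 kcal/mol at B3LYP-D3(BJ)/def2-SVP and 28.2 kcal/mol at ωB97M-V/def2-TZVP: it moves by +0.2 kcal/mol. For that change the class's median is -0.8 kcal/mol over 289 steps computed alike; eight of ten lie between -3.4 kcal/mol and +0.7 kcal/mol; this step lies inside that span. Here the allowance outweighs the class's median move, -0.8 kcal/mol; the barrier at ωB97M-V/def2-TZVP of a next step computed alike is estimated by its barrier at B3LYP-D3(BJ)/def2-SVP with the class's median added, give or take 2.6 kcal/mol: eight of ten or more of the counted steps lay inside. This step itself: 28.0 kcal/mol at B3LYP-D3(BJ)/def2-SVP against 28.2 kcal/mol at ωB97M-V/def2-TZVP, 0.2 kcal/mol apart; with the median added 27.2 kcal/mol, 1.0 kcal/mol apart: within the allowance; here the barrier at B3LYP-D3(BJ)/def2-SVP taken as it is lies nearer than the sum. This step is one of the 289 steps counted.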